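`[CH:9]#[CH:1].COCO[BH:6]OCOC`

Boron atom B6 carries one hydrogen, H6, and two methoxymethoxy groups, each bound to it through oxygen, while the two carbons of the other partner, C9 and C1, carry one hydrogen apiece. Each methoxymethoxy group runs from the oxygen on boron through a methylene carbon to a second oxygen and ends in a methyl group. The step is drawn as `[CH:9]#[CH:1].COCO[BH:6]OCOC>>COCO[B:6](OCOC)[CH:9]=[CH2:1]`. The step drawn here, read from left to right, is a hydroboration of an alkyne by a free monomeric borane, boron and hydrogen adding to one side over four centres. The two molecules on the reactant side are ethyne, `[CH:9]#[CH:1]`, and the borane `COCO[BH:6]OCOC`. The product side holds one molecule, the vinylboronic ester `[CH2:1]=[CH:9][B:6](OCOC)OCOC`. New on that side are C9-B6 and C1-H6. B6-H6 is gone: H6 passes from B6 to C1. The link C9-C1 is drawn as a triple bond in the alkyne and as a double bond in the product. At C9 the drawing shows B6 and the original hydrogen. At C1 it shows H6 and the original hydrogen, a methylene end. The neighbours of B6 on the product side are C9 and two oxygen atoms. By reaction energy is meant the difference between the separate, relaxed molecules of the two sides; the geometries come from B3LYP-D3(BJ)/def2-SVP and stay the same at both levels; the energies are electronic, in the gas phase. At B3LYP-D3(BJ)/def2-SVP this step's reaction energy is -54.3 kcal/mol; at ωB97M-V/def2-TZVP it is -49.7 kcal/mol; the shift is +4.6 kcal/mol. Over 104 counted steps of this class, the shift has its median at +3.6 kcal/mol; +2.8 kcal/mol to +4.4 kcal/mol holds eight of ten; this step, one of those counted, lies over that span. With a further step of this class in hand, the estimate of the reaction energy at ωB97M-V/def2-TZVP is the value at B3LYP-D3(BJ)/def2-SVP plus 3.6 kcal/mol, usually to within 0.8 kcal/mol, that span's farthest reach from its median; it is the shift's spread that the margin measures: how near either level comes to the true value is another matter. This step by the rule: -54.3 kcal/mol plus 3.6 kcal/mol comes to -50.7 kcal/mol, against -49.7 kcal/mol at ωB97M-V/def2-TZVP, a gap of 1.0 kcal/mol, outside the margin.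

How often such an estimate holds was counted on some computed cases of the class; for further cases it may hold less often.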